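In the furan `CS[c:1]1[cH:2][cH:8][cH:9]o1`, C1 carries a methylthio group and is bonded to the ring oxygen; C9, the other carbon next to that oxygen, carries only hydrogen. C2 and C8 lie between them and complete the diene. In the alkene `C/[CH:4]=[CH:3]\C#N`, C3 bears the cyano group and C4 a methyl group, the two groups lying on the same side of the double bond. The labelled reaction is `CS[c:1]1o[cH:9][cH:8][cH:2]1.C/[CH:4]=[CH:3]\C#N>>CS[C@@:1]12O[C@@H:9]([CH:8]=[CH:2]1)[C@H:4](C)[C@@H:3]2C#N`.

Read from the drawn structures, two new bonds form, C1-C3 and C9-C4. C1-C2 and C8-C9 each drop to a single bond, C3-C4 drops to a single bond, and C2-C8 rises to a double bond. The substituted carbon of the furan thus becomes joined to the carbon that bears the cyano group, and the product `CS[C@]12C=C[C@H](O1)[C@H](C)[C@@H]2C#N` is an oxygen-bridged bicycle. At the saddle point the reacting atoms form a ring of six atoms, in the exo arrangement.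

The saddle point and the minima on both sides were optimised at B3LYP-D3(BJ)/def2-SVP; the other levels are single points on those geometries. What does a change of basis set do to the barrier of this step? What does going to another functional with another basis set do? A convention is needed before any energy appears: barriers are counted from the separated molecules; unless something else is named they are given in electronic energy, in the gas phase, at B3LYP-D3(BJ)/def2-SVP.

The shifts come before the barriers themselves. With the same functional kept, going from B3LYP-D3(BJ)/def2-SVP to B3LYP-D3(BJ)/6-31G(d)//B3LYP-D3(BJ)/def2-SVP, in electronic energy in the gas phase, moves the barrier, counted from the separated molecules, by 0.3 kcal/mol, which counts as about the same. For the remaining level, going from B3LYP-D3(BJ)/def2-SVP to ωB97M-V/def2-TZVP//B3LYP-D3(BJ)/def2-SVP, in electronic energy in the gas phase, raises the barrier, counted from the separated molecules, by 5.9 kcal/mol.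

How high, then, does this one saddle point stand at each of the three levels? In the same order of levels, with the saddle point and the minima on both sides kept as optimised at B3LYP-D3(BJ)/def2-SVP, the barrier in electronic energy above the separated molecules in the gas phase comes to 15.5 kcal/mol at B3LYP-D3(BJ)/def2-SVP, 15.7 kcal/mol at B3LYP-D3(BJ)/6-31G(d) and 21.4 kcal/mol at ωB97M-V/def2-TZVP.

How the two sides of the step compare in energy is a separate matter. At the level of the geometry itself, the cycloaddition has a reaction energy of -5.3 kcal/mol in electronic energy between the separate, relaxed molecules of the two sides at B3LYP-D3(BJ)/def2-SVP in the gas phase. The second level yields a reaction energy of -6.8 kcal/mol in electronic energy between the separate, relaxed molecules of the two sides at B3LYP-D3(BJ)/6-31G(d)//B3LYP-D3(BJ)/def2-SVP in the gas phase. The third returns a reaction energy of -10.8 kcal/mol in electronic energy between the separate, relaxed molecules of the two sides at ωB97M-V/def2-TZVP//B3LYP-D3(BJ)/def2-SVP in the gas phase.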